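`c1c[c:6]([C:4]2([CH2:5][CH2:3][O:2][CH2:7][CH2:1]2)[N:8]2CCC3(CC2)[C@H](CNC3=O)c2ccccc2)ccc1`

Start with the rings. A pyrrolidinone ring shares a single spiro carbon with a piperidine ring, and that spiro carbon has the carbonyl carbon on one side and a phenyl-bearing carbon on the other. Across the piperidine from the spiro carbon, the nitrogen N8 is bonded to C4 of a tetrahydropyran ring, and C4 also holds a phenyl group through C6. Here is the molecule: `c1c[c:6]([C:4]2([CH2:5][CH2:3][O:2][CH2:7][CH2:1]2)[N:8]2CCC3(CC2)[C@H](CNC3=O)c2ccccc2)ccc1`

The moving atoms are C5-C3-O2-C7-C1-C4, the whole tetrahydropyran ring, with O2 facing C4 across it. Every other atom of that ring is a methylene carbon. The motion is a tetrahydropyran ring leaving its chair. The chair is the one in which N8 on C4 is equatorial and C6 on C4 is axial. A chair with an axial group need not be the lower of the ring's two chairs. Structures and energies were obtained with OrbMol v2, a neural network potential. You asked a fair question: how much energy does that departure cost?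

A forecaster studied only the drawing and the motion. The forecaster took an unsubstituted ring of this kind as the baseline, with its half-chair-like barrier and a twist-boat well above the chair, and planned to adjust both for the substituents. C4 looked crowded, carrying both the tertiary amine nitrogen N8 and the phenyl at C6: the axial phenyl pressed on the axial hydrogens of C7 and C3, and the equatorial N8 with its piperidine crowded the hydrogens on C1 and C5. Twisting, the forecaster reasoned, would splay the two groups on C4 and remove the parallel axial contacts, releasing part of that strain and lowering both the barrier and the end point. Against that, the piperidine still had to pass through eclipsing about the C4-C1 or C4-C5 bond, so the barrier would fall only slightly. The phenyl could rotate to ease contacts, and the distant lactam was given no direct role. The forecaster therefore settled on a barrier a little under that of the parent ring and an end point somewhat below the parent's twist-boat.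

Now for what the calculation found. The measure is gas-phase electronic energy, from the starting minimum, except where stated. The path out of the starting minimum carries a 9.4 kcal/mol barrier in electronic energy. The path was traced from a single initial conformer. The forecast of 9.5 kcal/mol for the barrier in electronic energy ended up 0.1 kcal/mol too high. The calculation also gives a free energy barrier of 9.3 kcal/mol at 298 K (Grimme's treatment of low modes).

Take the end point next. From the chair the ring passes to a twist-boat. The ring's puckering amplitude is 0.58 Å in the chair, 0.60 Å at the transition state and 0.79 Å in the twist-boat. The second minimum sits 6.7 kcal/mol above the first in electronic energy. For end minus start in electronic energy the forecast was 4.5 kcal/mol, 2.2 kcal/mol too low. In free energy at 298 K the end lies at 6.6 kcal/mol against the start. The potential mimics ωB97M-V/def2-TZVPD. That end point sits behind a return barrier of 2.7 kcal/mol in electronic energy. This is the first leg of a ring inversion; the way on to the other chair was not computed.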